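`C[CH2:5][N:3]1C[C@H:8]1C`

Bonds first. C5-H5 breaks. C8-H8 breaks. H5-H8 forms. That is the whole ledger as drawn, and I commit to it.

Now the atoms. I start from `C[CH2:5][N:3]1C[C@H:8]1C`. N3 is a member of a three-membered ring. C8 is a ring carbon; it carries a methyl group and H8. C5 is the methylene carbon of the ethyl group on N3, and H5 is one of its hydrogens. Both carbons that give up a hydrogen are bonded to N3. So H5 and H8 leave from the two sides of one nitrogen, and they leave as a pair, `[H][H]`.

What stays? `C[CH-:5][N+:3]1=[C:8](C)C1`. The small ring is still closed. As drawn, N3 bears a positive formal charge and a double bond to C8. C5 bears a negative formal charge and keeps one hydrogen and its methyl group. One molecule in, two molecules out.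

Now I need an energy, and a convention comes with it. Let me fix it: what follows is electronic energy at B3LYP-D3(BJ)/def2-SVP in the gas phase wherever nothing else is named, with each barrier counted from the minimum at the reactant end of the path. The saddle point and the minima on both sides were optimised at that level, and every other level is a single point on those structures.

My questions. How high is the barrier at the level that found the structures? What does each other level give for the same saddle point? By how much does each differ from the level of the geometries, and in which direction?

The barriers come next, level by level. The optimisation itself yields a 79.6 kcal/mol barrier in electronic energy above the minimum at the reactant end of the path at B3LYP-D3(BJ)/def2-SVP in the gas phase. Next in line I note an 81.2 kcal/mol barrier in electronic energy above the minimum at the reactant end of the path at B3LYP/def2-SVP//B3LYP-D3(BJ)/def2-SVP in the gas phase. Then there is an 88.5 kcal/mol barrier in electronic energy above the minimum at the reactant end of the path at M06-2X/def2-TZVP//B3LYP-D3(BJ)/def2-SVP in the gas phase. The fourth entry is an 89.1 kcal/mol barrier in electronic energy above the minimum at the reactant end of the path at ωB97M-V/def2-TZVP//B3LYP-D3(BJ)/def2-SVP in the gas phase.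

Reaction energies get their own pass, same order. Between the two ends of the path the optimisation level has a reaction energy of 69.2 kcal/mol in electronic energy between the minima at the two ends of the path at B3LYP-D3(BJ)/def2-SVP in the gas phase. I write beside it a reaction energy of 69.0 kcal/mol in electronic energy between the minima at the two ends of the path at B3LYP/def2-SVP//B3LYP-D3(BJ)/def2-SVP in the gas phase. Then comes a reaction energy of 74.9 kcal/mol in electronic energy between the minima at the two ends of the path at M06-2X/def2-TZVP//B3LYP-D3(BJ)/def2-SVP in the gas phase. The list closes with a reaction energy of 77.4 kcal/mol in electronic energy between the minima at the two ends of the path at ωB97M-V/def2-TZVP//B3LYP-D3(BJ)/def2-SVP in the gas phase.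

Now the shifts of the barrier, same order again. In electronic energy in the gas phase, the change from B3LYP-D3(BJ)/def2-SVP to B3LYP/def2-SVP//B3LYP-D3(BJ)/def2-SVP raises the barrier, counted from the minimum at the reactant end of the path, by 1.6 kcal/mol. In electronic energy in the gas phase, the change from B3LYP-D3(BJ)/def2-SVP to M06-2X/def2-TZVP//B3LYP-D3(BJ)/def2-SVP raises the barrier, counted from the minimum at the reactant end of the path, by 8.9 kcal/mol. In electronic energy in the gas phase, the change from B3LYP-D3(BJ)/def2-SVP to ωB97M-V/def2-TZVP//B3LYP-D3(BJ)/def2-SVP raises the barrier, counted from the minimum at the reactant end of the path, by 9.5 kcal/mol.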